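The azide `C[N:3]=[N+:7]=[N-:5]` carries a methyl group on N3, and N5 is its free end. The alkyne `CC(C)OC[C:6]#[CH:2]` carries a hydrogen on C2 and, on C6, a methylene group linked to the oxygen of an isopropyl ether. The reaction as drawn is `C[N:3]=[N+:7]=[N-:5].CC(C)OC[C:6]#[CH:2]>>CC(C)OC[c:6]1[n:3](C)[n:7][n:5][cH:2]1`. The new bonds N3-C6 and N5-C2 form. The product `CC(C)OCc1cnnn1C` holds a five-membered ring, with the methyl group and the ether chain on neighbouring ring atoms. As drawn, from left to right, this step is a 1,3-dipolar cycloaddition of an azide to an alkyne.

The forecaster reasoned that the barrier would be set by the work of bending the azide and distorting the alkyne. The forecaster expected the neighbouring substituents to make this path harder than an addition of unsubstituted partners. The ether group should neither strongly lower nor strongly raise the barrier. The forecaster reasoned that the reaction should be strongly downhill because two strong sigma bonds would replace weaker pi bonds and an aromatic ring would arise.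

Energies are given in electronic energy at ωB97M-V/def2-TZVP//B3LYP-D3(BJ)/def2-SVP in the gas phase and a barrier is counted from the separated molecules, unless something else is named. For the saddle point the calculation finds a 16.8 kcal/mol barrier at ωB97M-V/def2-TZVP//B3LYP-D3(BJ)/def2-SVP in the gas phase, in electronic energy, above the separated molecules. The blind forecast of 26.5 kcal/mol for the barrier in electronic energy above the separated molecules at ωB97M-V/def2-TZVP//B3LYP-D3(BJ)/def2-SVP in the gas phase proved 9.7 kcal/mol too high.

With zero-point energy the climb comes out as a 17.8 kcal/mol barrier at ωB97M-V/def2-TZVP//B3LYP-D3(BJ)/def2-SVP in the gas phase, in electronic energy with zero-point energy, above the separated molecules. Enthalpy brings a 17.2 kcal/mol barrier at ωB97M-V/def2-TZVP//B3LYP-D3(BJ)/def2-SVP in the gas phase, in enthalpy, above the separated molecules. Free energy brings a 30.2 kcal/mol barrier at ωB97M-V/def2-TZVP//B3LYP-D3(BJ)/def2-SVP in the gas phase, in free energy (harmonic, 1 atm), above the separated molecules. The treatment of the low modes leads to a 30.9 kcal/mol barrier at ωB97M-V/def2-TZVP//B3LYP-D3(BJ)/def2-SVP in the gas phase, in free energy (low modes after Grimme, 1 atm), above the separated molecules. The standard state of a free energy for dissolved molecules is the reference concentration at which each species is counted, in place of a reference pressure. That standard state gives a 28.3 kcal/mol barrier at ωB97M-V/def2-TZVP//B3LYP-D3(BJ)/def2-SVP in the gas phase, in free energy (harmonic, 1 M), above the separated molecules. With the low modes treated, it gives a 29.0 kcal/mol barrier at ωB97M-V/def2-TZVP//B3LYP-D3(BJ)/def2-SVP in the gas phase, in free energy (low modes after Grimme, 1 M), above the separated molecules.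

The next question is what other levels give on the same geometries. On the geometries optimised at B3LYP-D3(BJ)/def2-SVP, the saddle point's and those of the minima on both sides, the barrier in electronic energy above the separated molecules in the gas phase comes to 10.3 kcal/mol at B3LYP-D3(BJ)/def2-SVP, 16.6 kcal/mol at B3LYP/6-31G(d), 16.2 kcal/mol at M06-2X/6-311+G(d,p), 10.0 kcal/mol at PBE0-D3(BJ)/def2-SVP and 16.8 kcal/mol at ωB97M-V/def2-TZVP. Set against the level of the geometries, going from B3LYP-D3(BJ)/def2-SVP to B3LYP/6-31G(d)//B3LYP-D3(BJ)/def2-SVP, in electronic energy in the gas phase, raises the barrier, counted from the separated molecules, by 6.3 kcal/mol. In the same comparison, going from B3LYP-D3(BJ)/def2-SVP to M06-2X/6-311+G(d,p)//B3LYP-D3(BJ)/def2-SVP, in electronic energy in the gas phase, raises the barrier, counted from the separated molecules, by 5.9 kcal/mol. The third comparison is this one: going from B3LYP-D3(BJ)/def2-SVP to PBE0-D3(BJ)/def2-SVP//B3LYP-D3(BJ)/def2-SVP, in electronic energy in the gas phase, moves the barrier, counted from the separated molecules, by 0.3 kcal/mol: the two values count as about the same.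

The step ends in the product. The path has a -72.9 kcal/mol reaction energy at ωB97M-V/def2-TZVP//B3LYP-D3(BJ)/def2-SVP in the gas phase, in electronic energy, between the minima at the two ends of the path. It also has a -70.8 kcal/mol reaction energy at B3LYP-D3(BJ)/def2-SVP in the gas phase, in electronic energy, between the minima at the two ends of the path. The two sides have a -77.8 kcal/mol reaction energy at ωB97M-V/def2-TZVP//B3LYP-D3(BJ)/def2-SVP in the gas phase, in electronic energy, between the separate, relaxed molecules of the two sides. The blind forecast of -61.0 kcal/mol for the reaction energy in electronic energy between the separate, relaxed molecules of the two sides at ωB97M-V/def2-TZVP//B3LYP-D3(BJ)/def2-SVP in the gas phase proved 16.8 kcal/mol too high.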